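Notes to self, one step to walk through: `COC[N:3]=[N+:4]=[N-:5].COC(=O)[C:1]#[N:2]>>COC[n:3]1[n:4][n:5][n:2][c:1]1C(=O)OC`. Groups first. N3 carries a methylene that bears a methoxy group, and C1 carries the ester group directly. N5 and N2 are bare terminal atoms. Partner A is `COC[N:3]=[N+:4]=[N-:5]`, which bears N3, N4 and N5, and partner B is `COC(=O)[C:1]#[N:2]`, which bears C1 and N2. As drawn, from left to right, this step is a 1,3-dipolar cycloaddition of an organic azide to a cyano group.

Reading the two sides against each other: two bonds form, N3-C1 and N5-N2. C1-N2 is drawn as a triple bond on the left and N4-N5 as a double bond, and both end up inside the new ring. The product is drawn with a five-membered ring, with the ester group on its carbon and the methoxymethyl group on one of its nitrogens. Still open: how close do the partners have to come, which one gives electrons, what does bending them cost, and how high is the climb?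

Geometry comes first. The optimised structure has 1.90 Å for N3-C1 and 2.19 Å for N5-N2 at the transition state. For comparison, the finished ring has N3-C1 at 1.36 Å at the product end of the path and N5-N2 at 1.35 Å.

By bond order is meant the Wiberg bond order in the IAO basis, by charge the IAO charge, at B3LYP-D3(BJ)/def2-SVP. With that settled, how far has each bond come? The two new bonds stand as N3-C1 with a bond order of 0.43 at the transition state and N5-N2 with a bond order of 0.31. N3-C1 has covered 35% of the way to its product bond order, and N5-N2 has covered 23% of the way to its product bond order. On average the two forming bonds stand at 29% of their change in bond order, and this is an early transition state. The two drawn multiple bonds appear as N4-N5 with a bond order of 2.20 at the transition state and C1-N2 with a bond order of 2.44. What does the path look like as a whole? Along the path the bonds change in one stage, with a synchronicity of 0.80 at the transition state.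

Which partner gives electrons? Partner A has given up 0.15 e of charge at the transition state, and partner B has taken up 0.15 e of charge at the transition state. On the orbital side, the gap from the HOMO of partner A to the LUMO of partner B at B3LYP-D3(BJ)/def2-SVP, 5.2 eV, is smaller than the gap from the HOMO of partner B to the LUMO of partner A at B3LYP-D3(BJ)/def2-SVP, 8.0 eV.

What does it cost to bend each partner into its shape at the saddle point? Energies come in from here. The level is ωB97M-V/def2-TZVP//B3LYP-D3(BJ)/def2-SVP in the gas phase, the energies are given in electronic energy and a barrier is counted from the complex of the two partners, unless something else is named. For the bending, the electronic distortion energy of partner B at B3LYP-D3(BJ)/def2-SVP in the gas phase, 12.6 kcal/mol, is smaller than that of partner A, 19.8 kcal/mol. Against that cost stands an electronic interaction energy of -18.3 kcal/mol between the two distorted partners at the transition state at B3LYP-D3(BJ)/def2-SVP in the gas phase.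

How high is the climb, then? The calculation gives a barrier of 25.8 kcal/mol above the complex of the two partners, in electronic energy at ωB97M-V/def2-TZVP//B3LYP-D3(BJ)/def2-SVP in the gas phase. And where does the step end? The computed path closes with a -31.7 kcal/mol reaction energy between the minima at the two ends of the path, in electronic energy at ωB97M-V/def2-TZVP//B3LYP-D3(BJ)/def2-SVP in the gas phase.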